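Which bonds change in the step below, and what stands on each of its two sides?

In `CC(C)(C(F)(F)F)[C:2]#[CH:4].C[S:8][OH:9]>>CC(C)(C(F)(F)F)/[CH:2]=[CH:4]/[S@:8](C)=[O:9]`, C2 bears a carbon that carries two methyl groups and a trifluoromethyl group, C4 bears one hydrogen, S8 bears a methyl group, and O9 bears H9.

As drawn, from left to right, this step is a syn addition of a sulfenic acid to an alkyne over five centres, giving the vinyl sulfoxide.

The left side holds two molecules: the alkyne, with its triple bond C2-C4 at the end of the chain, and the sulfenic acid, whose sulfur has two neighbours, the methyl carbon and O9. The right side holds one molecule, the vinyl sulfoxide. H9 passes from O9 to C2: O9-H9 breaks and C2-H9 forms. The second new bond is C4-S8, which joins the two molecules. C2-C4 drops to a double bond. The sulfur-oxygen bond, drawn single in the acid, is drawn double in the sulfoxide. S8 has three neighbours on this side, the methyl carbon, O9 and C4, and is drawn with one definite configuration. Across the double bond, S8 on C4 and the substituted carbon on C2 are drawn trans, and the former H9 on C2 stands cis to S8.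

Reaction energies are differences between the separate, relaxed molecules of the two sides; both levels are run on one set of geometries, from B3LYP-D3(BJ)/def2-SVP; the comparison is of electronic energies in the gas phase.

For this step the calculation gives a reaction energy of -29.1 kcal/mol at M06-2X/def2-TZVP and of -32.0 kcal/mol at ωB97M-V/def2-TZVP; that is a shift of -2.9 kcal/mol.

Within the class, over 289 counted steps, the same change of level shifts the reaction energy by -2.9 kcal/mol in the median, by -3.4 kcal/mol to -2.6 kcal/mol in eight of ten; this step, one of those counted, lies inside that span.

As to a further step of the class, the reaction energy at ωB97M-V/def2-TZVP is estimated as the one at M06-2X/def2-TZVP less 2.9 kcal/mol, give or take 0.5 kcal/mol, that span's farthest reach from its median; what the margin covers is the shift's spread among the counted steps, not the error of either level.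

Worked on this step, -29.1 kcal/mol less 2.9 kcal/mol makes -32.0 kcal/mol: the value at ωB97M-V/def2-TZVP, to the tenth.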